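Start with what sits on the reacting atoms. In `C1CC1[C:8]#[N+:2][O-:9]` the reacting chain runs C8, N2, O9, and the cyclopropyl group hangs directly on C8. In `CO[C:1]#[CH:4]` the alkyne carbon C1 carries a methoxy group through its oxygen, and the other alkyne carbon, C4, carries one hydrogen. The whole change, as drawn for this member, is `C1CC1[C:8]#[N+:2][O-:9].CO[C:1]#[CH:4]>>CO[c:1]1[o:9][n:2][c:8](C2CC2)[cH:4]1`. Two bonds form, C8-C4 and O9-C1, and the reacting atoms make a ring of five atoms at the transition state. The product `CO[c:1]1[cH:4][c:8](C2CC2)[n:2][o:9]1` has a ring made of C1, O9, N2, C8 and C4, with the methoxy group still on C1, the cyclopropyl group still on C8 and the hydrogen still on C4. Drawn triple in the reactants, C8-N2 and C4-C1 are ring bonds in the product.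

All six members use this same alkyne and this same pairing of atoms. Only the group on C8 changes, and it is attached directly to an atom that takes up a new bond. The six groups are cyclopropyl, ethyl, 3-cyanophenyl, vinyl, isopropyl and trimethylsilyl. They sort into three kinds by the atom that touches C8. Three members put a saturated carbon there: the cyclopropyl member, the ethyl member in `CC[C:8]#[N+:2][O-:9]` and the isopropyl member in `CC(C)[C:8]#[N+:2][O-:9]`. The ethyl group joins through a methylene carbon, while the other two join through a carbon with one hydrogen. Two members put an unsaturated carbon there: the vinyl member in `C=C[C:8]#[N+:2][O-:9]` and the 3-cyanophenyl member in `N#Cc1cccc([C:8]#[N+:2][O-:9])c1`, whose cyano group stands meta to the ring carbon joined to C8. The last member, `C[Si](C)(C)[C:8]#[N+:2][O-:9]`, puts silicon on C8, with three methyl groups on that silicon.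

What would one say from the drawings alone? The forecaster reasoned that the barrier would turn on how electrophilic C8 was and how low the empty orbital of the nitrile oxide lay. It thought that the 3-cyanophenyl group would pull that orbital down hardest and give the lowest barrier. The vinyl group should come second, as a conjugating group that should also lower that orbital. The forecaster judged that the trimethylsilyl group would take third place, with its silicon-carbon bonds accepting electron density. The three alkyl groups were expected to donate and push the barrier up. Among them the cyclopropyl group should do best, the ethyl group should come next, and the isopropyl group should stand highest as the strongest donor and the most branched next to C8.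

Now for the heights themselves. What follows is electronic energy at ωB97M-V/def2-TZVP on geometries from B3LYP-D3(BJ)/def2-SVP in the gas phase, with each barrier counted from the complex of the two partners, wherever nothing else is named. The blind forecast that the barriers would rise in the order the 3-cyanophenyl member, the vinyl member, the trimethylsilyl member, the cyclopropyl member, the ethyl member and the isopropyl member does not hold: in rising order of the barrier in electronic energy above the complex of the two partners at ωB97M-V/def2-TZVP//B3LYP-D3(BJ)/def2-SVP in the gas phase: the cyclopropyl member, 18.4 kcal/mol, and the 3-cyanophenyl member, 18.6 kcal/mol, and the isopropyl member, 18.8 kcal/mol, and the vinyl member, 19.0 kcal/mol, and the ethyl member, 19.4 kcal/mol, about the same; the trimethylsilyl member, 24.3 kcal/mol. Across the six, the calculation gives a range of 5.9 kcal/mol between the lowest and the highest value of the barrier in electronic energy above the complex of the two partners at ωB97M-V/def2-TZVP//B3LYP-D3(BJ)/def2-SVP in the gas phase in the series. The same spread on the geometry functional alone comes out as a range of 6.3 kcal/mol between the lowest and the highest value of the barrier in electronic energy above the complex of the two partners at B3LYP-D3(BJ)/def2-SVP in the gas phase in the series.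

What else changes from member to member? Take the overall energy of the step first. In the calculation, in rising order of the reaction energy in electronic energy between the minima at the two ends of the path at ωB97M-V/def2-TZVP//B3LYP-D3(BJ)/def2-SVP in the gas phase: the 3-cyanophenyl member, -90.9 kcal/mol; the cyclopropyl member, -89.0 kcal/mol, and the vinyl member, -88.7 kcal/mol, and the isopropyl member, -88.6 kcal/mol, and the ethyl member, -88.4 kcal/mol, about the same; the trimethylsilyl member, -73.5 kcal/mol.

Next come the charges at the transition state. Bond orders are Wiberg bond orders in the IAO basis and charges are IAO charges, at B3LYP-D3(BJ)/def2-SVP. Starting from the atom that bears the group, in rising order of the charge on C8 at the transition state: the trimethylsilyl member, -0.24 e; the 3-cyanophenyl member, 0.04 e, and the cyclopropyl member, 0.04 e, and the isopropyl member, 0.04 e, and the ethyl member, 0.05 e, and the vinyl member, 0.05 e, about the same. Moving along the chain, the computed structures have a charge of -0.39 e on O9 at the transition state of the ethyl member, a charge of -0.36 e on O9 at the transition state of the 3-cyanophenyl member and a charge of -0.37 e on O9 at the transition state of the trimethylsilyl member. On the alkyne side, C4 shows a charge of -0.34 e on C4 at the transition state of the cyclopropyl member and a charge of -0.32 e on C4 at the transition state of the trimethylsilyl member. The methoxy-bearing carbon shows a charge of 0.19 e on C1 at the transition state of the ethyl member and a charge of 0.20 e on C1 at the transition state of the 3-cyanophenyl member.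

How evenly do the two forming bonds change? Among the members with a saturated carbon on C8, the computed values are a synchronicity of 0.72 at the transition state of the cyclopropyl member, a synchronicity of 0.68 at the transition state of the ethyl member and a synchronicity of 0.69 at the transition state of the isopropyl member. With an unsaturated carbon on C8 come a synchronicity of 0.62 at the transition state of the 3-cyanophenyl member and a synchronicity of 0.65 at the transition state of the vinyl member. The member with silicon on C8 has a synchronicity of 0.73 at the transition state of the trimethylsilyl member.

How far has the step come at the top of the climb? The transition state is early in all six members. For the two members with silicon and with the cyclopropyl group on C8, the two forming bonds have made 19% of their change in bond order on average at the transition state of the trimethylsilyl member, and the two forming bonds have made 16% of their change in bond order on average at the transition state of the cyclopropyl member.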